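Student: In this reaction, which bonds have to be made and broken, and what does the step cost?

Tutor: The two bonds stand on the drawing, `Cc1n[n:2][c:8]([CH3:3])o1>>Cc1n[n:2]([CH3:3])[c-:8][o+]1`: C3-N2 forms and C3-C8 breaks. A carbon-nitrogen bond forms and a carbon-carbon bond breaks: this pattern the step shares with the other members of its class, steps that start from one molecule, all from two public data sets, all recomputed at one level. Of a structure only the changing bonds, and which of them have an atom in common, decide on membership; 10 non-hydrogen atoms is the largest member's size.

Start with the reactant, `Cc1n[n:2][c:8]([CH3:3])o1`. It is an oxadiazole, a five-membered ring of two carbons, two adjacent nitrogens and one oxygen. Each ring carbon carries a methyl group and is bonded to the ring oxygen. C8 is one of these carbons: its ring neighbours are N2 and the oxygen, and the carbon of its methyl group is C3. N2 is a ring nitrogen with two ring bonds, one to C8 and one to the second nitrogen, and it carries no substituent. C3 and N2 are both attached to C8, so the new bond links two atoms that share a neighbour.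

What is new in the product, `Cc1n[n:2]([CH3:3])[c-:8][o+]1`, is the methyl group on N2, which now has bonds to C3, C8 and the second nitrogen. C8, with its two ring bonds alone, carries a formal negative charge, and the ring oxygen carries a formal positive charge.

One level throughout, B3LYP-D3(BJ)/def2-SVP, geometries and harmonic frequencies included; 298.15 K, an ideal gas at 1 atm; in this class one molecule passes through the saddle point; each barrier is taken from the minimum at the reactant end of the path. The Gibbs free energy of activation is the electronic barrier plus the changes in zero-point energy and thermal enthalpy, plus the entropy term, which is minus the temperature times the change in entropy. In free energy the barrier of this step reads 88.4 kcal/mol, in electronic energy 90.8 kcal/mol: they differ by the correction, -2.4 kcal/mol. Taken alone the entropy term amounts to -0.1 kcal/mol; with one molecule, translation is kept and rotation nearly so, and what changes is vibration. -2.0 kcal/mol is the median correction over 250 of the class's steps, and -3.3 kcal/mol to -1.3 kcal/mol holds four in five of them; the step told here lies inside that range. To estimate a further step of this class, take 2.0 kcal/mol off its electronic barrier and expect to be within 1.3 kcal/mol, as for at least four in five counted steps. Checked on this step itself: 88.8 kcal/mol from the rule, 88.4 kcal/mol from the calculation, a distance of 0.4 kcal/mol, inside the margin.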